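Take a look at this step as drawn: `C[CH:6](C)[CH2:7][Se@:9](C)=[O:5]>>C[C:6](C)=[CH2:7].C[Se:9][OH:5]`. The step drawn here, read from left to right, is a selenoxide syn elimination.

What sits at the reacting atoms? Start at selenium. Se9 bears three groups in the drawing: a methyl group, the oxygen O5, drawn with a double bond, and the methylene carbon C7. Selenium also carries a stereo mark, so you are looking at one defined configuration of the reactant. Next to Se9 you find C7, a carbon with two hydrogens, and C7 is joined to C6. And C6? It bears two methyl groups and a single hydrogen, H6. The whole left side is one molecule, `CC(C)C[Se@](C)=O`: a branched four-carbon chain on selenium, with a methyl group as the other carbon group there.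

Which atoms does the drawing ask you to watch? Four heavy atoms and one hydrogen: O5, Se9, C7, C6 and H6. See how they are linked in the reactant: O5 to Se9, Se9 to C7, C7 to C6, C6 to H6. That is an open chain, and its two ends are O5 and H6.

What changes? The H6-C6 bond breaks, and the new bond H6-O5 forms. The C7-Se9 bond breaks as well. C6-C7 rises to a double bond, and Se9-O5 drops to a single bond.

What stands on the right? Two molecules come from one. The alkene `[CH2:7]=[C:6](C)C` has its new double bond between C6, which keeps its two methyl groups, and C7, now a methylene end. In `C[Se:9][OH:5]`, Se9 bears its methyl group and O5, and O5 now bears the former H6.

Counted from the reactant at its lowest located minimum; in this class one molecule passes through the saddle point; all at B3LYP-D3(BJ)/def2-SVP in the gas phase, the geometries and harmonic frequencies too. Vibrations keep half a quantum each even at absolute zero: the zero-point energy; its change on the way to the saddle point goes into the barrier. This reaction's barrier: 19.2 kcal/mol in electronic energy, 15.3 kcal/mol with zero-point energy; the correction is -3.9 kcal/mol. 69 reactions of the class are counted: their median correction is -3.6 kcal/mol, and four of five run from -3.9 kcal/mol to -3.3 kcal/mol. Among these reactions a correction of -3.6 kcal/mol brought the electronic barrier to the one with zero-point energy, within a margin of 0.3 kcal/mol, in at least four cases in five. Here: 15.6 kcal/mol with the median correction, 15.3 kcal/mol by the calculation: 0.3 kcal/mol apart, inside the margin.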